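`CS[C:5](=[S:7])[O:8][C@@H:2](C(C)(C)C)[CH3:6]`

H6-S7 forms, and H6-C6 and C2-O8 break, in this step: `CS[C:5](=[S:7])[O:8][C@@H:2](C(C)(C)C)[CH3:6]>>CS[C:5]([SH:7])=[O:8].CC(C)(C)[CH:2]=[CH2:6]`. The step drawn here, read from left to right, is a Chugaev elimination. The left side is one molecule, the xanthate ester `CS[C:5](=[S:7])[O:8][C@H:2]([CH3:6])C(C)(C)C`. Oxygen O8 joins the thiocarbonyl carbon C5 to C2, a stereocentre as drawn that bears a tert-butyl group. The methyl carbon C6 stands next to C2 and carries H6, one of its three hydrogens. C5 bears a methylthio group, and S7 is its thiocarbonyl sulfur. The right side is two molecules. One is `CS[C:5](=[O:8])[SH:7]`, in which S7 is a thiol sulfur and O8 a carbonyl oxygen; the other is the terminal alkene `[CH2:6]=[CH:2]C(C)(C)C`, in which the stereocentre at C2 is gone. C6-C2 rises to a double bond and O8-C5 rises to a double bond, while C5-S7 drops to a single bond. At the transition state, S7, C5, O8, C2, C6 and H6 form a ring of six atoms. For both reaction energies the reactant side's energy is taken off the product side's: a difference between the separate, relaxed molecules of the two sides; everything here is at B3LYP-D3(BJ)/def2-SVP in the gas phase, the geometries and harmonic frequencies too; in this class one molecule becomes two; free energies are for ideal gases at 298.15 K, each species at 1 atm. The electronic reaction energy of this step, 14.6 kcal/mol, becomes -3.1 kcal/mol in free energy: the correction amounts to -17.7 kcal/mol. By itself the entropy term is -13.7 kcal/mol: each of the two products has translation and rotation of its own, where the one reactant had a single share; zero-point energy and thermal enthalpy make up the other -4.0 kcal/mol of the correction. Leaving the class aside and counting all 8,144 computed steps in which one molecule becomes two, none larger than 24 non-hydrogen atoms, the median of the corrections is -15.1 kcal/mol and four in five fall between -17.1 kcal/mol and -13.3 kcal/mol; without a class to go by, the estimate is the electronic reaction energy less 15.1 kcal/mol, give or take 2.0 kcal/mol. That margin comes from the steps counted, most of which lose a small molecule, and does not hold for every class: many steps that split a molecule take off about 18 kcal/mol. Among 152 counted steps of this class the median correction is -18.1 kcal/mol; -19.3 kcal/mol to -17.2 kcal/mol holds four in five; this step lies inside that range. On a further step of the class the estimate of the reaction energy in free energy is its electronic reaction energy less 18.1 kcal/mol, give or take 1.2 kcal/mol (how far that range reaches from its median); what the margin covers is the correction's spread, not the error of a reaction energy. The coarser rule, worked on this step, gives -0.5 kcal/mol where the calculation has -3.1 kcal/mol: 2.6 kcal/mol apart, outside the coarser rule's margin of 2.0 kcal/mol. Worked with the class's median, 14.6 kcal/mol less 18.1 kcal/mol comes to -3.5 kcal/mol, 0.4 kcal/mol from the computed -3.1 kcal/mol, inside the class's margin of 1.2 kcal/mol; the nearer estimate is the class's.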